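Two partners stand at the reactant end of the path, and nothing has been joined yet: the alkyne `FC(F)(F)[C:5]#[CH:1]` and the borane `c1ccc2c(c1)O[BH:6]O2`. Read them the way you read any reagent list. The alkyne has a triple bond between C1 and C5. C1 is the end carbon and carries a hydrogen of its own, and C5 carries the trifluoromethyl group. The borane is built on a five-membered ring of boron, two oxygens and two carbons shared with a benzene ring. The boron atom, B6, carries a single hydrogen, H6, and that is the hydrogen that has to move.

The step as drawn runs `FC(F)(F)[C:5]#[CH:1].c1ccc2c(c1)O[BH:6]O2>>FC(F)(F)/[CH:5]=[CH:1]/[B:6]1Oc2ccccc2O1`. As drawn, from left to right, this step is a hydroboration of an alkyne by a free monomeric borane, boron and hydrogen adding to one side over four centres.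

Reading the two sides against each other tells you what has to change. Two bonds form, C1-B6 and C5-H6, and one breaks, B6-H6. C1-C5 is a triple bond on the left and a double bond on the right. Boron ends up on the end carbon C1, and H6 ends up on C5, the carbon with the trifluoromethyl group. The boron ring stays whole in the drawing.

Energies have to come from the calculation. The level is B3LYP-D3(BJ)/def2-SVP in the gas phase, the energies are given in electronic energy and a barrier is counted from the complex of the two partners, unless something else is named. By bond order is meant the Wiberg bond order in the IAO basis.

The atoms to watch along the path are C1, B6, C5 and H6. In the calculation, at 2% of the stretch of the path in which the bonds change, the electronic energy at B3LYP-D3(BJ)/def2-SVP in the gas phase is 21.1 kcal/mol above the complex of the two partners, with C1-B6 at 2.37 Å (bond order 0.13), C5-H6 at 2.26 Å (0.00), B6-H6 at 1.19 Å (0.93).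

Where does the transition state lie? In the computed path, the transition state is reached at 35% of the stretch of the path in which the bonds change. What do C1-B6, C5-H6 and B6-H6 look like at that point? At 35% of the stretch of the path in which the bonds change, the electronic energy at B3LYP-D3(BJ)/def2-SVP in the gas phase is 37.9 kcal/mol above the complex of the two partners, with C1-B6 at 1.79 Å (bond order 0.51), C5-H6 at 1.67 Å (0.17), B6-H6 at 1.27 Å (0.64).

Is that transition state early or late? Early or late is judged here by the bond orders: on average the three forming and breaking bonds have come 34% of their way at the transition state (early under 40%, late over 60%), which makes it early; the place on the way, in per cent of the stretch, is a second measure.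

How high is the climb to it? The calculation puts the climb at a barrier of 37.9 kcal/mol in electronic energy above the complex of the two partners at B3LYP-D3(BJ)/def2-SVP in the gas phase. Beside it stands a barrier of 39.1 kcal/mol in electronic energy above the complex of the two partners at ωB97M-V/def2-TZVP//B3LYP-D3(BJ)/def2-SVP in the gas phase.

The path runs in one stage.

Look again at B6-H6, the bond that breaks, and at C1-B6 and C5-H6, the bonds that form. At 74% of the stretch of the path in which the bonds change, the electronic energy at B3LYP-D3(BJ)/def2-SVP in the gas phase is 0.7 kcal/mol above the complex of the two partners, with C1-B6 at 1.53 Å (bond order 0.92), C5-H6 at 1.11 Å (0.82), B6-H6 at 1.79 Å (0.09). At 74% of that stretch the path is not yet at its end: the energy there lies 55.3 kcal/mol above the minimum at the product end of the path. For the whole step the calculation gives a reaction energy of -54.6 kcal/mol in electronic energy between the minima at the two ends of the path at B3LYP-D3(BJ)/def2-SVP in the gas phase.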